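`C[C:9](=[CH2:3])[N-:8][N+:7]#[C:1]c1cccc(F)c1>>C[C:9]1=[N:8][N:7]=[C:1](c2cccc(F)c2)[CH2:3]1`

`C[C:9](=[CH2:3])[N-:8][N+:7]#[C:1]c1ccoc1>>C[C:9]1=[N:8][N:7]=[C:1](c2ccoc2)[CH2:3]1`

The two reactions drawn here belong to one class: read from left to right, each is a 1,5-electrocyclisation of an N-vinyl nitrile imine.

The single change between the two structures is the ring group on C1. The 3-fluorophenyl member carries a benzene ring with fluorine meta to the carbon attached to C1; the 3-furyl member carries a furan ring attached to C1 through a carbon beta to the ring oxygen. Everything else is common to both. Each reactant is an open chain in which C1 is triply bonded to N7, N7 is joined to N8, and N8 is joined to C9, which bears a methyl group and a double bond to the methylene end C3. N7 carries the formal positive charge and N8 the formal negative charge. In both reactions C1-C3 forms between the two ends of this five-atom chain, and no bond breaks as drawn. C9-C3 drops to a single bond. N8-C9 rises to a double bond. C1-N7, triple in the reactant, is double in the product. The varied group sits directly on C1, an atom that gains a bond. Each product is a neutral five-membered ring of C1, N7, N8, C9 and C3, with the methylene C3 between C1 and C9, the methyl group on C9 and the varied group on C1.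

For either member a barrier is the height above the reactant at its lowest located minimum; one set of geometries, from B3LYP-D3(BJ)/def2-SVP, serves both levels; at 1.0 kcal/mol or less a gap counts as too close to call; the kind of energy and the medium stay the same throughout: electronic energy, in the gas phase.

At M06-2X/def2-TZVP the calculation gives 18.5 kcal/mol for the 3-fluorophenyl member and 16.9 kcal/mol for the 3-furyl member; the 3-furyl member's is the lower by 1.6 kcal/mol.

At ωB97M-V/def2-TZVP the barrier is 13.5 kcal/mol for the 3-fluorophenyl member and 12.9 kcal/mol for the 3-furyl member; with 0.6 kcal/mol between the two, the barriers are too close to call.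

Set against M06-2X/def2-TZVP, ωB97M-V/def2-TZVP moves the 3-fluorophenyl member's barrier by -5.0 kcal/mol and the 3-furyl member's by -4.0 kcal/mol; the 3-furyl member's barrier less the 3-fluorophenyl member's makes a gap of -1.6 kcal/mol before the change and of -0.6 kcal/mol after, a move of 1.0 kcal/mol.

Among 86 counted pairs that 59 reactions of the class form, the same change of level moves a barrier by 4.9 kcal/mol in the median and a pair's gap by 0.1 kcal/mol, sizes without sign; eight of ten gaps move by 0.3 kcal/mol or less; 25 of the pairs have a gap that is called at M06-2X/def2-TZVP: at ωB97M-V/def2-TZVP the order is kept in 18 of these, turned round in none and too close to call in 7; this pair is among those counted.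

For a further pair of this class, the gap at ωB97M-V/def2-TZVP is estimated as the gap at M06-2X/def2-TZVP, plus or minus 0.3 kcal/mol in eight cases of ten; the barriers themselves move at least twice as far: 4.9 kcal/mol in the median against 0.1 kcal/mol; none of these numbers says how accurate either level is.

The gap of this pair moves by 1.0 kcal/mol, which lies beyond the 0.3 kcal/mol that covers eight cases of ten; and the order that is called at M06-2X/def2-TZVP cannot be called at ωB97M-V/def2-TZVP.

How often such an estimate holds was counted on some computed cases of the class; for further cases it may hold less often.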